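The bonds we have to deal with stand in this drawing, `FC(F)(F)[C:6]([CH2:4][CH2:5][C:9](F)=[CH2:7])=[CH2:3]>>FC(F)(F)[C:6](=[CH2:4])[CH2:3][CH2:7][C:9](F)=[CH2:5]`: C7-C3 has to be made and C5-C4 has to be broken. As drawn, from left to right, this step is a Cope rearrangement. The molecules on the two sides of this step are the same, though atoms have changed places: the step is degenerate.

Let us read the chain along the board. C6 carries the trifluoromethyl group and a double bond to the methylene end C3. C9 carries the fluorine atom and a double bond to the methylene end C7. C4 and C5 link C6 to C9. On the right of the arrow, C9-C5 rises to a double bond and C4-C6 rises to a double bond, while C7-C9 drops to a single bond and C6-C3 drops to a single bond.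

We take the saddle point and the minima on both sides as optimised at B3LYP-D3(BJ)/def2-SVP in the gas phase. At the saddle point the reacting atoms C3, C6, C4, C5, C9 and C7 form a ring of six atoms, a boat. Every other level we look at is a single point on those structures.

Two questions are open on the board. How high does this saddle point stand above the reactant? And how far apart are the numbers when we change the level and keep the structures?

One convention for the board: unless something else is named, an energy here is an electronic energy at B3LYP-D3(BJ)/def2-SVP in the gas phase and a barrier is counted from the reactant at its lowest located minimum. For the step in front of us we find a 38.1 kcal/mol barrier at B3LYP-D3(BJ)/def2-SVP in the gas phase, in electronic energy, above the reactant at its lowest located minimum.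

We walk through the other levels on these structures, starting with those that share the basis set of the geometry's own level. The first of them yields a 41.7 kcal/mol barrier at B3LYP/def2-SVP//B3LYP-D3(BJ)/def2-SVP in the gas phase, in electronic energy, above the reactant at its lowest located minimum. The second yields a 40.0 kcal/mol barrier at PBE0-D3(BJ)/def2-SVP//B3LYP-D3(BJ)/def2-SVP in the gas phase, in electronic energy, above the reactant at its lowest located minimum. Then we turn to another basis set, and there the step shows a 37.5 kcal/mol barrier at B3LYP-D3(BJ)/6-31G(d)//B3LYP-D3(BJ)/def2-SVP in the gas phase, in electronic energy, above the reactant at its lowest located minimum.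

Now the two sides of the arrow. On the board we write down a reaction energy of 0.0 kcal/mol at B3LYP-D3(BJ)/def2-SVP in the gas phase, in electronic energy, between the reactant and the product, each at its lowest located minimum and a reaction energy of 0.0 kcal/mol at B3LYP/def2-SVP//B3LYP-D3(BJ)/def2-SVP in the gas phase, in electronic energy, between the reactant and the product, each at its lowest located minimum. Beneath them go a reaction energy of 0.0 kcal/mol at PBE0-D3(BJ)/def2-SVP//B3LYP-D3(BJ)/def2-SVP in the gas phase, in electronic energy, between the reactant and the product, each at its lowest located minimum and a reaction energy of 0.0 kcal/mol at B3LYP-D3(BJ)/6-31G(d)//B3LYP-D3(BJ)/def2-SVP in the gas phase, in electronic energy, between the reactant and the product, each at its lowest located minimum.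

Now we set each barrier beside the one at the geometry's own level, in the order we used above. Taking the first comparison, from B3LYP-D3(BJ)/def2-SVP to B3LYP/def2-SVP//B3LYP-D3(BJ)/def2-SVP the barrier, counted from the reactant at its lowest located minimum, rises by 3.6 kcal/mol; both barriers are in electronic energy in the gas phase. Next on the board, from B3LYP-D3(BJ)/def2-SVP to PBE0-D3(BJ)/def2-SVP//B3LYP-D3(BJ)/def2-SVP the barrier, counted from the reactant at its lowest located minimum, rises by 1.9 kcal/mol; both barriers are in electronic energy in the gas phase. Last, with the other basis set, from B3LYP-D3(BJ)/def2-SVP to B3LYP-D3(BJ)/6-31G(d)//B3LYP-D3(BJ)/def2-SVP the barrier, counted from the reactant at its lowest located minimum, moves by 0.6 kcal/mol: the two values count as about the same; both barriers are in electronic energy in the gas phase.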